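In `CC(C)C[C:5]#[N+:4][CH-:1]/[CH:7]=[N:3]/C>>CC(C)C[c:5]1[n:3](C)[cH:7][cH:1][n:4]1`, an isobutyl group sits on C5 and a methyl group on N3, and C1 and C7 each carry one hydrogen. As drawn, from left to right, this step is a ring closure of a C-imidoyl nitrile ylide to an imidazole. In the reactant, C5 is the carbon end of a triple bond to N4, which bears the formal positive charge. N4 is singly bonded to C1, the carbon with the formal negative charge. C1 is joined by a single bond to C7, and C7 by a double bond to N3. The open chain runs C5, N4, C1, C7, N3, with C5 and N3 at its two ends. The new bond C5-N3 forms between these ends and closes a five-membered ring. In the Kekulé form of the product, C5-N4 is a double bond. C7-N3 drops to a single bond, and C1-C7 rises to a double bond. The product carries no formal charges, and N3 in it is bonded to C5, C7 and the methyl group. A barrier is counted from the reactant at its lowest located minimum; the level is B3LYP-D3(BJ)/def2-SVP throughout, and the kind of energy is electronic; nothing was optimised in a solvent model: the gas-phase geometries are kept, and the energy in such a model is computed on them as they are. This step's barrier stands at 3.8 kcal/mol in the gas phase and at 4.3 kcal/mol in a conductor-like polarizable continuum model of acetonitrile; the shift with the change of medium is +0.5 kcal/mol. Taking the 77 counted steps of the class together, the shifts centre on a median of +0.9 kcal/mol, with eight of ten inside +0.5 kcal/mol to +1.3 kcal/mol; this step is one of the counted; it lies at the lower edge of that span. Turning to a further step of this class, add 0.9 kcal/mol to its barrier in the gas phase to estimate the one in the conductor-like model of acetonitrile, plus or minus 0.4 kcal/mol (so far does the span reach from its median); no error of a continuum model is in that margin, only the spread of the shift. Worked through for this step, 3.8 kcal/mol plus 0.9 kcal/mol equals 4.7 kcal/mol, while the conductor-like model of acetonitrile gives 4.3 kcal/mol; the two lie 0.4 kcal/mol apart, inside the margin; with nothing added the gap would be 0.5 kcal/mol.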